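Everything starts from one drawing: `c1coc([C:3]#[C:6][CH2:1][S:4][CH:9]=[CH2:8])c1>>c1coc([C:3]([CH2:8][CH:9]=[S:4])=[C:6]=[CH2:1])c1`. At first sight the forecaster reasoned that S4, C1, C6, C3, C8 and C9 would move together through one six-membered ring, with no intermediate. As drawn, from left to right, this step is a propargyl Claisen-type [3,3]-sigmatropic rearrangement to an allene.

The drawing shows what has to happen. A furan ring stands on C3, at one end of the alkyne. C1 is a methylene group that joins the other alkyne carbon, C6, to S4, and S4 also carries the vinyl group C9 and C8. C8-C3 forms and S4-C1 breaks. C9-S4 and C1-C6 rise to double bonds, C8-C9 drops to a single bond and C6-C3 drops from a triple to a double bond, which leaves a thioaldehyde at one end of the product and an allene bearing the furan ring at the other.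

The forecaster reasoned that sulfur should make a weaker bond to C1 than oxygen would in the matching ether. It reasoned that this bond should be easier to stretch. The furan ring was thought to help the transition state by staying conjugated with the carbon chain through the change. The forecaster concluded that both effects would bring the barrier below that of the oxygen case. It also reasoned that the weak carbon-sulfur double bond of the product would leave the step only mildly downhill.

For the geometry, the forecaster expected C8-C3 to lie at the usual distance for a ring of this kind. It expected S4-C1 to stretch further because that bond starts as a longer single bond. With both bonds expected to stand roughly midway and with a mild driving force, the transition state should be central.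

Now to the calculation. Unless the sentence names something else, read every energy as electronic energy with zero-point energy at B3LYP-D3(BJ)/def2-TZVP on geometries from B3LYP-D3(BJ)/def2-SVP in the gas phase and every barrier as measured from the minimum at the reactant end of the path. The path has a single stage. The climb along it comes out as a 22.1 kcal/mol barrier at B3LYP-D3(BJ)/def2-TZVP//B3LYP-D3(BJ)/def2-SVP in the gas phase, in electronic energy with zero-point energy, above the minimum at the reactant end of the path. The blind forecast of 27.0 kcal/mol for the barrier in electronic energy with zero-point energy above the minimum at the reactant end of the path at B3LYP-D3(BJ)/def2-TZVP//B3LYP-D3(BJ)/def2-SVP in the gas phase lies 4.9 kcal/mol over the calculated value. Across the whole step the calculation finds a -4.6 kcal/mol reaction energy at B3LYP-D3(BJ)/def2-TZVP//B3LYP-D3(BJ)/def2-SVP in the gas phase, in electronic energy with zero-point energy, between the minima at the two ends of the path.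

Next comes the geometry of the new bond. The path ends with C8-C3 measuring 1.52 Å at the product end of the path, and the saddle point comes with C8-C3 measuring 2.11 Å at the transition state. The forecast of 2.20 Å for C8-C3 is 0.09 Å longer than the calculated value and counts as a hit.

On the sulfur side, the path starts with S4-C1 measuring 1.85 Å at the reactant end of the path, and the optimised saddle point has S4-C1 measuring 2.29 Å at the transition state. The forecast of 2.35 Å for S4-C1 is 0.06 Å longer than the calculated value and counts as a hit.

How far have the bonds come at that point? Charges are IAO charges and bond orders are Wiberg bond orders in the IAO basis, at B3LYP-D3(BJ)/def2-SVP. The two bonds named in the drawing show a C8-C3 bond order of 0.39 at the transition state and an S4-C1 bond order of 0.48. On the thioaldehyde side of the ring the same structure has a C9-S4 bond order of 1.40 and a C8-C9 bond order of 1.50. On the allene side it has a C1-C6 bond order of 1.47 and a C6-C3 bond order of 2.23. C8-C3 has made 40% of its change in bond order, and S4-C1 has made 50% of its change in bond order. On average the two forming and breaking bonds stand at 45% of their change in bond order, and the calculation puts a synchronicity of 0.89 at the transition state beside that. The blind forecast that the transition state would be central holds: the saddle point is central.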